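In `CC[S:6][O:8][CH2:1][C:5]#[C:7]C>>CC[S@:6]([C:7](C)=[C:5]=[CH2:1])=[O:8]` one bond has to be made, C7-S6, and one has to be broken, C1-O8. The step drawn here, read from left to right, is a [2,3]-sigmatropic rearrangement of a propargylic sulfenate to an allenyl sulfoxide.

The reactant `C[C:7]#[C:5][CH2:1][O:8][S:6]CC` is a neutral open chain with no formal charge on any atom. S6 carries an ethyl group and is joined to O8, and O8 is joined to the methylene carbon C1. C1 carries two hydrogens and is attached to C5, one end of the alkyne. The other end of the alkyne, C7, carries a methyl group. In this structure S6 and C7 are separated along the chain by O8, C1 and C5. The ethyl group and the methyl group stand outside the reacting atoms, and the bonds that attach them stay in place. At the saddle point the reacting atoms S6, O8, C1, C5 and C7 form a ring of five atoms.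

The new C7-S6 bond joins sulfur to the alkyne carbon that carries the methyl group. C1-O8 breaks, which detaches the oxygen from carbon. Three further bonds change in the same step: O8-S6 rises to a double bond, C5-C1 rises to a double bond, and C7-C5 drops to a double bond. In the product `[CH2:1]=[C:5]=[C:7](C)[S@:6](=[O:8])CC`, C1, C5 and C7 make up an allene with C5 at its centre and a methylene end at C1. O8 now bears S6 alone, and S6 bears O8, the ethyl group and C7. A configuration is specified at S6 in this structure, and the reactant has none.

Gas phase, electronic energies, barriers from the reactant at its lowest located minimum; the geometries come from B3LYP-D3(BJ)/def2-SVP. 26.4 kcal/mol at M06-2X/def2-TZVP, 24.1 kcal/mol at ωB97M-V/def2-TZVP: this step's barrier moves by -2.3 kcal/mol between the two. That move has a median of -1.8 kcal/mol in its class (65 steps computed alike) and runs from -2.5 kcal/mol to -1.5 kcal/mol in eight of ten: this step lies inside that span. A next step of this class computed alike: its barrier at M06-2X/def2-TZVP plus the class's median, give or take 0.7 kcal/mol, is what to expect at ωB97M-V/def2-TZVP: it held in eight of ten or more of these steps. For this step the sum is 24.6 kcal/mol and the barrier at ωB97M-V/def2-TZVP 24.1 kcal/mol: 0.5 kcal/mol apart, within the allowance; taken as it is, the barrier at M06-2X/def2-TZVP misses that at ωB97M-V/def2-TZVP by 2.3 kcal/mol; this step is itself among the 65 steps counted.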